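Which bonds have to change in `C1CC1[CH2:3][OH:9].C/[CH:5]=[N:1]/C>>C1CC1[CH:3]=[O:9].C[CH2:5][NH:1]C`, and how high is the barrier of that step?

Two bonds have to be made, H3-C5 and H9-N1, and two have to be broken, H3-C3 and O9-H9. The step drawn here, read from left to right, is an uncatalysed transfer of two hydrogens from an alcohol to an imine.

Let us read the two molecules as drawn. The alcohol is cyclopropylmethanol, `[OH:9][CH2:3]C1CC1`. Its cyclopropane ring has three carbons and bears one substituent, the methylene carbon C3. Besides the ring, C3 holds the hydroxyl oxygen O9, the hydrogen H3 and a second hydrogen. O9 is joined to C3 and to H9. The imine is `C/[CH:5]=[N:1]/C`. Its double bond joins C5 to N1. C5 carries a methyl group and one hydrogen, and N1 carries a methyl group. The two methyl groups stand trans across that double bond. Neither reactant carries a formal charge, and neither product does.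

Now take the changes atom by atom. C3 gives up H3 and O9 gives up H9, and C3-O9 rises to a double bond. On the imine, C5-N1 drops to a single bond, C5 takes H3, and N1 takes H9. The hydrogen from carbon therefore ends on carbon, and the hydrogen from oxygen ends on nitrogen.

The products are the aldehyde `[O:9]=[CH:3]C1CC1`, with its new carbonyl group at C3 beside the intact three-membered ring, and the secondary amine `C[CH2:5][NH:1]C`, where C5 now bears two hydrogens and N1 bears the former H9.

Electronic energies in the gas phase, barriers from the separated molecules; both levels on geometries from B3LYP-D3(BJ)/def2-SVP. At B3LYP-D3(BJ)/def2-SVP this step's barrier is 19.5 kcal/mol, at ωB97M-V/def2-TZVP 29.6 kcal/mol: a move by +10.1 kcal/mol. Its class, 92 steps computed alike, has a median of +10.8 kcal/mol for that change, with eight of ten from +10.2 kcal/mol to +11.9 kcal/mol: this step lies under the lower end of that span. The barrier at B3LYP-D3(BJ)/def2-SVP with the class's median added came within 1.1 kcal/mol of the barrier at ωB97M-V/def2-TZVP in eight of ten or more of these steps: allow for as much on a next step of the class. For this step the sum is 30.3 kcal/mol and the barrier at ωB97M-V/def2-TZVP 29.6 kcal/mol: 0.7 kcal/mol apart, within the allowance; that allowance is the span's longer side: a step can lie beyond the nearer end of the span and within the allowance; without the median added the miss is 10.1 kcal/mol; this step is one of the 92 steps counted.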